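Two bonds have to be made and two broken in `C[CH2:9][OH:5].FC[CH:4]=[O:2]>>C[CH:9]=[O:5].FC[CH2:4][OH:2]`: H9-C4 and H5-O2 form, while H9-C9 and O5-H5 break. The step drawn here, read from left to right, is an uncatalysed transfer of two hydrogens from an alcohol to a carbonyl group. Read from the drawn structures, H9 passes from carbon to carbon and H5 from oxygen to oxygen. C9-O5 rises to a double bond and C4-O2 drops to a single bond. In this way `CCO` ends as `CC=O`, and `[O:2]=[CH:4]CF` ends as `[OH:2][CH2:4]CF`. The fluorine stays on the carbon next to C4 and has no bond of its own among those that change in the drawing.

The saddle point of this step and the minima on both sides were optimised at B3LYP-D3(BJ)/def2-SVP in the gas phase, and every other level discussed here is a single point on those geometries. Two questions stand open. How high is the saddle point, and how far does its height differ from one level to the next? What energy separates the two sides of the equation at each level?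

For the discussion that follows, the level is B3LYP-D3(BJ)/def2-SVP in the gas phase, the energies are given in electronic energy and a barrier is counted from the separated molecules, unless something else is named. On the first question, the calculation places the saddle point at a 16.6 kcal/mol barrier at B3LYP-D3(BJ)/def2-SVP in the gas phase, in electronic energy, above the separated molecules. The single point with the first of the other two levels gives a 20.9 kcal/mol barrier at B3LYP/def2-SVP//B3LYP-D3(BJ)/def2-SVP in the gas phase, in electronic energy, above the separated molecules. The second of them yields a 20.6 kcal/mol barrier at ωB97X-D/def2-SVP//B3LYP-D3(BJ)/def2-SVP in the gas phase, in electronic energy, above the separated molecules.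

The second question concerns the two ends of the step. Here the computed value is a reaction energy of -5.4 kcal/mol at B3LYP-D3(BJ)/def2-SVP in the gas phase, in electronic energy, between the separate, relaxed molecules of the two sides. The first single point gives a reaction energy of -5.3 kcal/mol at B3LYP/def2-SVP//B3LYP-D3(BJ)/def2-SVP in the gas phase, in electronic energy, between the separate, relaxed molecules of the two sides. The second one gives a reaction energy of -5.1 kcal/mol at ωB97X-D/def2-SVP//B3LYP-D3(BJ)/def2-SVP in the gas phase, in electronic energy, between the separate, relaxed molecules of the two sides.

That leaves the shifts of the barrier against the level of the geometry, taken in the same sequence. For the first single point, from B3LYP-D3(BJ)/def2-SVP to B3LYP/def2-SVP//B3LYP-D3(BJ)/def2-SVP the barrier, counted from the separated molecules, rises by 4.3 kcal/mol; both barriers are in electronic energy in the gas phase. For the second, from B3LYP-D3(BJ)/def2-SVP to ωB97X-D/def2-SVP//B3LYP-D3(BJ)/def2-SVP the barrier, counted from the separated molecules, rises by 4.0 kcal/mol; both barriers are in electronic energy in the gas phase.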